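`CC(=O)/[CH:2]=[N+:4](\C)[CH2-:5].CO/[CH:9]=[CH:6]/C`

Two new bonds have to be made, C2-C9 and C5-C6, and the drawing shows no bond that breaks outright, as `CC(=O)/[CH:2]=[N+:4](\C)[CH2-:5].CO/[CH:9]=[CH:6]/C>>CO[C@H:9]1[C@H:2](C(C)=O)[N:4](C)[CH2:5][C@@H:6]1C` sets out. C9-C6 and C2-N4 each drop to a single bond.

Look at the two partners in turn. In `[CH2-:5]/[N+:4](C)=[CH:2]/C(C)=O`, the chain runs from C2 through N4 to C5. C2 carries the acetyl group, N4 carries a methyl group and the formal plus charge, and C5 is a methylene end with the formal minus charge. In `C/[CH:6]=[CH:9]/OC`, C9 carries the methoxy group and C6 carries a methyl group. Each end of the chain finds one alkene carbon: C2 goes to C9, and C5 goes to C6. The product, `CO[C@@H:9]1[C@@H:6](C)[CH2:5][N:4](C)[C@H:2]1C(C)=O`, is a five-membered ring of C2, N4, C5, C6 and C9, with all three carbon substituents and the methoxy group still in place.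

As drawn, from left to right, this step is a 1,3-dipolar cycloaddition of an azomethine ylide to an alkene.

The structures were optimised at B3LYP-D3(BJ)/def2-SVP, and the saddle point found there is endo, with the acetyl carbonyl group s-cis to the reacting C2-N4 double bond. Endo and exo go by the alkene's methyl group here, and not by its ether group. For anyone planning this ring closure, two things remain open. How high is the barrier? And how much does that figure depend on the level used to score the structures?

The setting, unless another is named: electronic energy, B3LYP-D3(BJ)/def2-SVP, the gas phase, with a barrier measured from the separated molecules. The level of the optimisation gives a barrier of 4.0 kcal/mol above the separated molecules, in electronic energy at B3LYP-D3(BJ)/def2-SVP in the gas phase. Now keep the optimised structures, saddle point and minima alike, and score them again by single points. One single point gives a barrier of 14.0 kcal/mol above the separated molecules, in electronic energy at B3LYP/6-31G(d)//B3LYP-D3(BJ)/def2-SVP in the gas phase. The other gives a barrier of 5.5 kcal/mol above the separated molecules, in electronic energy at M06-2X/6-31G(d)//B3LYP-D3(BJ)/def2-SVP in the gas phase.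

Now the other end of the path, the ring against the two starting molecules. The level of the optimisation gives a reaction energy that comes to -50.6 kcal/mol between the separate, relaxed molecules of the two sides, in electronic energy at B3LYP-D3(BJ)/def2-SVP in the gas phase. The same two single-point levels give, in turn, a reaction energy that comes to -43.4 kcal/mol between the separate, relaxed molecules of the two sides, in electronic energy at B3LYP/6-31G(d)//B3LYP-D3(BJ)/def2-SVP in the gas phase, and then a reaction energy that comes to -61.1 kcal/mol between the separate, relaxed molecules of the two sides, in electronic energy at M06-2X/6-31G(d)//B3LYP-D3(BJ)/def2-SVP in the gas phase.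

Back to the barrier: how far does each single-point figure stand from the one at the level of the optimisation? From B3LYP-D3(BJ)/def2-SVP to B3LYP/6-31G(d)//B3LYP-D3(BJ)/def2-SVP the barrier, counted from the separated molecules, rises by 10.0 kcal/mol; both barriers are in electronic energy in the gas phase. For the other single point, from B3LYP-D3(BJ)/def2-SVP to M06-2X/6-31G(d)//B3LYP-D3(BJ)/def2-SVP the barrier, counted from the separated molecules, rises by 1.5 kcal/mol; both barriers are in electronic energy in the gas phase.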